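Let us start with what is drawn on the board. One molecule is `FC(F)(F)[C:1]#[N+:7][O-:5]`: a linear carbon, nitrogen, oxygen unit in which C1 carries the trifluoromethyl group, N7 bears the formal positive charge and O5 the formal negative one. The other is `O=C1CCC[CH:3]=[C:4]1Cl`, a six-membered ring ketone with a double bond C3-C4 inside the ring. C4 carries the chlorine and sits next to the carbonyl carbon. C3 carries a hydrogen and is joined to a ring methylene.

The three atoms C1, N7 and O5 can bridge the two alkene carbons, and they can do it in two orientations. That is our fork. On path 1 the bonds C1-C3 and O5-C4 form, which gives `O=C1CCC[C@@H:3]2[C:1](C(F)(F)F)=[N:7][O:5][C@:4]12Cl`, with oxygen and chlorine on the same carbon. On path 2 the bonds C1-C4 and O5-C3 form, which gives `O=C1CCC[C@H:3]2[O:5][N:7]=[C:1](C(F)(F)F)[C@@:4]12Cl`, with the carbon that bears the trifluoromethyl group attached to the chlorinated carbon. In both orientations the reacting atoms form a ring of five at the transition state, and the new ring shares the C3 and C4 edge with the old one.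

Before we look at any computed value, let us retell what somebody argued from the drawings alone. The forecaster reasoned that C3 should be the electrophilic end of the alkene. It mistook the carbon end of the dipole for the nucleophilic one, which in a nitrile oxide is the oxygen, and so reasoned that the carbon end would seek out C3, while the oxygen would go to C4. The forecaster argued that the trifluoromethyl group would only damp this supposed polarity and would leave its direction unchanged. It thought that space around C4 would be short, with chlorine, carbonyl carbon and ring all attached there. The forecaster expected that bringing the small oxygen to C4 would go more smoothly than bringing the carbon with the trifluoromethyl group there. The forecaster expected that path 1 would have the clearly lower barrier.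

For the energies we need a convention: the level is ωB97M-V/def2-TZVP//B3LYP-D3(BJ)/def2-SVP in the gas phase and the energies are given in electronic energy, unless something else is named; a barrier is counted from the separated molecules. On the question of which way round, the blind forecast that path 1 would have the lower barrier does not hold: the barrier in electronic energy above the separated molecules at ωB97M-V/def2-TZVP//B3LYP-D3(BJ)/def2-SVP in the gas phase on path 2, 12.3 kcal/mol, and that on path 1, 13.2 kcal/mol, are about the same. Put as a gap, the barrier in electronic energy above the separated molecules at ωB97M-V/def2-TZVP//B3LYP-D3(BJ)/def2-SVP in the gas phase of path 1 and that of path 2 lie 0.9 kcal/mol apart, which counts as about the same. Our verdict on the fork is that path 2 and path 1 lie too close to name a winner. We can also ask the geometry's own method, where the barrier in electronic energy above the separated molecules at B3LYP-D3(BJ)/def2-SVP in the gas phase on path 2, 7.7 kcal/mol, and that on path 1, 7.1 kcal/mol, are about the same.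

What about the far side of the hill? For the products, the reaction energy in electronic energy between the separate, relaxed molecules of the two sides at ωB97M-V/def2-TZVP//B3LYP-D3(BJ)/def2-SVP in the gas phase on path 2, -48.8 kcal/mol, is higher than that on path 1, -50.3 kcal/mol.

Now to the two saddle points themselves, and for that one more convention: the charges are IAO charges and the bond orders are of Wiberg's kind, in the IAO basis, at B3LYP-D3(BJ)/def2-SVP. As to where they lie along the way, the transition state is early in both paths. A good deal is shared between them: the two paths are about the same in the mean share of their change in bond order that the two forming bonds have made, the charge on C1 and the charge on O5, all at the transition state.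

Where do they differ, then? We look at how evenly the two new bonds develop. On that count, the synchronicity at the transition state of path 1, 0.61, is smaller than that at the transition state of path 2, 0.96. For the pair of new bonds on path 1, the calculation finds that C1-C3 is further along than O5-C4 at the transition state of path 1.

The alkene carbons are the other place to look. Path 1 shows C3 with a charge of -0.13 e at the transition state of path 1 and C4 with a charge of -0.05 e. Path 2 shows C4 with a charge of -0.08 e at the transition state of path 2 and C3 with a charge of -0.07 e.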